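`C/[CH:3]=[N+:6](/C)[O-:9].FC[C:7]#[CH:2]`

Five atoms make up the ring in which the bonds change, C3, N6, O9, C7 and C2, and the reaction as drawn is `C/[CH:3]=[N+:6](/C)[O-:9].FC[C:7]#[CH:2]>>C[C@@H:3]1[N:6](C)[O:9][C:7](CF)=[CH:2]1`. As drawn, from left to right, this step is a 1,3-dipolar cycloaddition of a nitrone to an alkyne.

Reading the left side: C3 carries a methyl group and a hydrogen and is double-bonded to N6. N6 bears a methyl group and the positive charge, and O9 on N6 bears the negative charge. In the other molecule, C2 is the terminal alkyne carbon with its hydrogen, and C7 carries the fluoromethyl group. On the right side, C3-C2 and O9-C7 are new bonds, and those are the two bonds that form. C3-N6 drops to a single bond. C2-C7 is drawn triple on the left and double on the right, inside the new ring. The drawn product has no formal charges.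

One saddle point joins these two sides. How high is it? Counted from where? And what happens to the figure when the method for the energy changes?

Here the level is ωB97M-V/def2-TZVP//B3LYP-D3(BJ)/def2-SVP in the gas phase, energies are told in electronic energy and a barrier is measured from the separated molecules, save where something else is named. For this saddle point the calculation gives an 11.1 kcal/mol barrier at ωB97M-V/def2-TZVP//B3LYP-D3(BJ)/def2-SVP in the gas phase, in electronic energy, above the separated molecules.

That zero is one of two. The two partners also form a complex, and the count can start there. From that complex the same saddle point carries a 17.8 kcal/mol barrier at ωB97M-V/def2-TZVP//B3LYP-D3(BJ)/def2-SVP in the gas phase, in electronic energy, above the complex of the two partners.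

How far apart do the two zeros lie with the method that produced the geometries?

Counted from the complex of the two partners the barrier in electronic energy at B3LYP-D3(BJ)/def2-SVP in the gas phase is 8.6 kcal/mol higher than counted from the separated molecules. The depth of the complex is no sharp number here: in a double-zeta basis close partners borrow each other's basis functions, and that lowers both the complex and the transition state by a few kcal/mol against the separated molecules.

Now the other variable. The structures stay as they are, and only the method for the energy changes. What does each method give?

Keeping the structures of the saddle point and of the minima on both sides as B3LYP-D3(BJ)/def2-SVP gave them, the barrier in electronic energy above the separated molecules in the gas phase is 5.8 kcal/mol at B3LYP-D3(BJ)/def2-SVP, 4.9 kcal/mol at B3LYP-D3(BJ)/6-31G(d), 4.3 kcal/mol at PBE0-D3(BJ)/def2-SVP, 8.6 kcal/mol at PBE0-D3(BJ)/def2-TZVP and 11.1 kcal/mol at ωB97M-V/def2-TZVP.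

Next, the shifts one at a time, each against the method behind the geometries. First, with B3LYP-D3(BJ)/def2-SVP as the reference, B3LYP-D3(BJ)/6-31G(d)//B3LYP-D3(BJ)/def2-SVP moves the barrier, counted from the separated molecules, by no more than 0.9 kcal/mol, in electronic energy in the gas phase: the two values count as about the same. Second, with B3LYP-D3(BJ)/def2-SVP as the reference, PBE0-D3(BJ)/def2-SVP//B3LYP-D3(BJ)/def2-SVP gives a barrier, counted from the separated molecules, that is 1.5 kcal/mol lower, in electronic energy in the gas phase. Third, with B3LYP-D3(BJ)/def2-SVP as the reference, PBE0-D3(BJ)/def2-TZVP//B3LYP-D3(BJ)/def2-SVP gives a barrier, counted from the separated molecules, that is 2.8 kcal/mol higher, in electronic energy in the gas phase.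

Last question: where does the step lead?

The step has a reaction energy of -42.2 kcal/mol at B3LYP-D3(BJ)/def2-SVP in the gas phase, in electronic energy, between the minima at the two ends of the path.

The step shows a reaction energy of -44.2 kcal/mol at ωB97M-V/def2-TZVP//B3LYP-D3(BJ)/def2-SVP in the gas phase, in electronic energy, between the minima at the two ends of the path.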